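On the drawing `C=C[N:4]([CH3:3])[CH2:6][N:2](N)N>>C=C[N:4]=[CH2:6].N[N:2](N)[CH3:3]`, N4 carries a vinyl group, the methyl carbon C3 and the methylene carbon C6, and C6 bridges N4 to N2, which bears two amino groups. A carbon-nitrogen bond forms, two carbon-nitrogen bonds break and a carbon-nitrogen single bond becomes a double bond: this step and the other members of its class, steps that start from one molecule, taken from a public data set and computed anew, share this pattern of bonds. For the class it counts which bonds change and which of them share an atom, nothing else in the molecule; no member has more than 10 non-hydrogen atoms. The reactant `C=C[N:4]([CH3:3])[CH2:6][N:2](N)N` is a single open chain with no ring in it as drawn. C3 has three hydrogens, and C6 has two hydrogens and a nitrogen on either side. With its two amino groups, N2 is the centre of a row of three nitrogens. In this step the methyl group changes nitrogen: C3-N4 breaks and C3-N2 forms as a new bond. N2-C6 breaks as well, and with that the one molecule becomes two. C6-N4 rises to a double bond. At the saddle point the reacting atoms C3, N2, C6 and N4 make a ring of four atoms. One product, `C=C[N:4]=[CH2:6]`, is new by its double bond between N4 and C6, and C6 is now a methylene end. The other product, `[CH3:3][N:2](N)N`, has the methyl group on N2 in place of C6. Gas phase, electronic energies, barriers from the minimum at the reactant end of the path; the geometries come from B3LYP-D3(BJ)/def2-SVP. -1.8 kcal/mol: by so much this step's barrier moves from M06-2X/def2-TZVP, 87.4 kcal/mol, to ωB97M-V/def2-TZVP, 85.6 kcal/mol. Of its class 162 steps are computed alike: for them that move has a median of -1.2 kcal/mol, and eight of ten lie between -1.9 kcal/mol and -0.5 kcal/mol: this step lies inside that span. What carries over to a next step computed alike is the barrier at M06-2X/def2-TZVP plus the class's median, with an allowance of 0.7 kcal/mol, as an estimate of the barrier at ωB97M-V/def2-TZVP: it held in eight of ten or more of these steps. Taken as it is, this step's barrier at M06-2X/def2-TZVP misses the one at ωB97M-V/def2-TZVP by 1.8 kcal/mol; the sum with the median, 86.2 kcal/mol, is 0.6 kcal/mol off, within the allowance. The 162 steps counted include this step.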